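`Fc1cccc([N:3]=[N+:2]=[N-:7])c1.C/[CH:4]=[CH:1]/C=O`

The bonds change within a ring of five atoms: N3, N2 and N7 of the azide `[N-]=[N+]=Nc1cccc(F)c1` and C1 and C4 of the enal `C/C=C/C=O`. The labelled reaction is `Fc1cccc([N:3]=[N+:2]=[N-:7])c1.C/[CH:4]=[CH:1]/C=O>>C[C@H:4]1[N:7]=[N:2][N:3](c2cccc(F)c2)[C@@H:1]1C=O`. Two bonds form, N3-C1 and N7-C4. C1 carries the aldehyde group and C4 the methyl group; N3 carries the fluorophenyl ring. C1-C4 and N2-N3 each drop to a single bond as the product `C[C@H:4]1[N:7]=[N:2][N:3](c2cccc(F)c2)[C@@H:1]1C=O` is reached. The sequence N3, N2, N7 stays connected throughout, and the product ring contains all five reacting atoms. At the saddle point the enal has the s-trans shape.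

How high is this saddle point, and from where is the height counted? Which of the several correct numbers is meant when the barrier is quoted? A convention comes first: barriers are counted from the separated molecules; unless something else is named they are given in electronic energy, in the gas phase, at ωB97M-V/def2-TZVP//B3LYP-D3(BJ)/def2-SVP. Under that convention the cycloaddition has a 19.6 kcal/mol barrier in electronic energy above the separated molecules at ωB97M-V/def2-TZVP//B3LYP-D3(BJ)/def2-SVP in the gas phase.

What does each further kind of energy make of the same saddle point? The vibrational ground state enters next, and the calculation finds a 20.7 kcal/mol barrier in electronic energy with zero-point energy above the separated molecules at ωB97M-V/def2-TZVP//B3LYP-D3(BJ)/def2-SVP in the gas phase. With thermal terms the result is a 20.1 kcal/mol barrier in enthalpy above the separated molecules at ωB97M-V/def2-TZVP//B3LYP-D3(BJ)/def2-SVP in the gas phase. The free energy of activation is the difference in free energy between the saddle point and the chosen starting point, and it is the quantity that enters the rate expression of transition state theory. For this step the computed value is a 33.5 kcal/mol barrier in free energy (harmonic, 1 atm) above the separated molecules at ωB97M-V/def2-TZVP//B3LYP-D3(BJ)/def2-SVP in the gas phase. As for the size of that move, going from electronic energy to free energy (harmonic, 1 atm) at B3LYP-D3(BJ)/def2-SVP in the gas phase raises the barrier, counted from the separated molecules, by 13.9 kcal/mol. A different handling of the softest vibrations yields a 34.4 kcal/mol barrier in free energy (low modes after Grimme, 1 atm) above the separated molecules at ωB97M-V/def2-TZVP//B3LYP-D3(BJ)/def2-SVP in the gas phase. The standard state remains to be chosen, and with the harmonic treatment the other choice leads to a 31.6 kcal/mol barrier in free energy (harmonic, 1 M) above the separated molecules at ωB97M-V/def2-TZVP//B3LYP-D3(BJ)/def2-SVP in the gas phase.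

What do other levels of theory give for identical geometries? In the side-by-side comparison, keeping the structures of the saddle point and of the minima on both sides as B3LYP-D3(BJ)/def2-SVP gave them, the barrier in electronic energy above the separated molecules in the gas phase is 13.0 kcal/mol at B3LYP-D3(BJ)/def2-SVP, 19.4 kcal/mol at B3LYP/6-31G(d), 17.6 kcal/mol at B3LYP-D3(BJ)/def2-TZVP, 16.4 kcal/mol at PBE0-D3(BJ)/def2-TZVP and 19.6 kcal/mol at ωB97M-V/def2-TZVP. Each can be set against the level of the geometry itself. For the functional without the dispersion term, in electronic energy in the gas phase, the change from B3LYP-D3(BJ)/def2-SVP to B3LYP/6-31G(d)//B3LYP-D3(BJ)/def2-SVP raises the barrier, counted from the separated molecules, by 6.4 kcal/mol. With the same functional and another basis, in electronic energy in the gas phase, the change from B3LYP-D3(BJ)/def2-SVP to B3LYP-D3(BJ)/def2-TZVP//B3LYP-D3(BJ)/def2-SVP raises the barrier, counted from the separated molecules, by 4.6 kcal/mol. For the second hybrid functional, in electronic energy in the gas phase, the change from B3LYP-D3(BJ)/def2-SVP to PBE0-D3(BJ)/def2-TZVP//B3LYP-D3(BJ)/def2-SVP raises the barrier, counted from the separated molecules, by 3.4 kcal/mol.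

Which number, then, combines the adjusted low modes with the solution-type standard state? The calculation assigns this cycloaddition a 32.5 kcal/mol barrier in free energy (low modes after Grimme, 1 M) above the separated molecules at ωB97M-V/def2-TZVP//B3LYP-D3(BJ)/def2-SVP in the gas phase.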